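`OC/[CH:2]=[CH:9]/[O:6][CH2:7][CH:8]=[CH2:3]`

Two bonds carry this step: C2-C3 forms and O6-C7 breaks. The reactant `OC/[CH:2]=[CH:9]/[O:6][CH2:7][CH:8]=[CH2:3]` holds an allyl group on O6 and an enol ether double bond between C2 and C9. The product `OC[C@@H:2]([CH2:3][CH:8]=[CH2:7])[CH:9]=[O:6]` is an aldehyde with a new stereocentre at C2. Around the two main events the drawn structures show four further changes. C9-O6 rises to a double bond and C7-C8 rises to a double bond. C2-C9 drops to a single bond and C8-C3 drops to a single bond. At the saddle point the reacting atoms form a ring of six atoms, in a chair shape.

What has to be settled ahead of any energy? The convention, stated once: barriers are counted from the reactant at its lowest located minimum; unless something else is named they are given in electronic energy, in the gas phase, at B3LYP-D3(BJ)/def2-SVP. The saddle point and the minima on both sides were optimised at that level, and every other level is a single point on those structures.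

How far does the barrier depend on the level named beside it? Which way does each change of level take it, and by how much? I take the levels one by one, starting with those that share the name of the geometry's own level.

With the Pople-type basis set, in electronic energy in the gas phase, the change from B3LYP-D3(BJ)/def2-SVP to B3LYP-D3(BJ)/6-31G(d)//B3LYP-D3(BJ)/def2-SVP lowers the barrier, counted from the reactant at its lowest located minimum, by 1.1 kcal/mol. With the triple-zeta basis set, in electronic energy in the gas phase, the change from B3LYP-D3(BJ)/def2-SVP to B3LYP-D3(BJ)/def2-TZVP//B3LYP-D3(BJ)/def2-SVP moves the barrier, counted from the reactant at its lowest located minimum, by 0.1 kcal/mol, which counts as about the same.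

Next come the two levels of the second family. On the one hand, in electronic energy in the gas phase, the change from B3LYP-D3(BJ)/def2-SVP to PBE0-D3(BJ)/def2-SVP//B3LYP-D3(BJ)/def2-SVP raises the barrier, counted from the reactant at its lowest located minimum, by 2.7 kcal/mol. On the other hand, in electronic energy in the gas phase, the change from B3LYP-D3(BJ)/def2-SVP to PBE0-D3(BJ)/def2-TZVP//B3LYP-D3(BJ)/def2-SVP raises the barrier, counted from the reactant at its lowest located minimum, by 2.7 kcal/mol.

One level remains, and for it in electronic energy in the gas phase, the change from B3LYP-D3(BJ)/def2-SVP to M06-2X/def2-TZVP//B3LYP-D3(BJ)/def2-SVP raises the barrier, counted from the reactant at its lowest located minimum, by 6.8 kcal/mol.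

A shift alone does not tell a sceptic what number a paper would quote. What are the barriers themselves? The single points yield a barrier in electronic energy above the reactant at its lowest located minimum at B3LYP-D3(BJ)/6-31G(d)//B3LYP-D3(BJ)/def2-SVP in the gas phase that comes to 26.4 kcal/mol. The next entry is a barrier in electronic energy above the reactant at its lowest located minimum at B3LYP-D3(BJ)/def2-TZVP//B3LYP-D3(BJ)/def2-SVP in the gas phase that comes to 27.4 kcal/mol. Then the calculation has a barrier in electronic energy above the reactant at its lowest located minimum at PBE0-D3(BJ)/def2-SVP//B3LYP-D3(BJ)/def2-SVP in the gas phase that comes to 30.3 kcal/mol. Beside it stands a barrier in electronic energy above the reactant at its lowest located minimum at PBE0-D3(BJ)/def2-TZVP//B3LYP-D3(BJ)/def2-SVP in the gas phase that comes to 30.2 kcal/mol. The remaining level brings a barrier in electronic energy above the reactant at its lowest located minimum at M06-2X/def2-TZVP//B3LYP-D3(BJ)/def2-SVP in the gas phase that comes to 34.3 kcal/mol.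

And what does the step release from reactant to aldehyde? The geometry's own level has a reaction energy in electronic energy between the separate, relaxed molecules of the two sides at B3LYP-D3(BJ)/def2-SVP in the gas phase that comes to -19.6 kcal/mol. The same question put to another level returns a reaction energy in electronic energy between the separate, relaxed molecules of the two sides at B3LYP-D3(BJ)/def2-TZVP//B3LYP-D3(BJ)/def2-SVP in the gas phase that comes to -17.1 kcal/mol. A further single point yields a reaction energy in electronic energy between the separate, relaxed molecules of the two sides at PBE0-D3(BJ)/def2-TZVP//B3LYP-D3(BJ)/def2-SVP in the gas phase that comes to -17.9 kcal/mol. The closing entry is a reaction energy in electronic energy between the separate, relaxed molecules of the two sides at M06-2X/def2-TZVP//B3LYP-D3(BJ)/def2-SVP in the gas phase that comes to -16.4 kcal/mol.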